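How far along its path does the saddle point of this step lie, and does the step go with the others of its class?

Let us start with the bonds that have to be made and broken, as they stand in `CC[S@:9](=O)C1OCCO1.C[C:6](=[O:4])[O:1][OH:2]>>CC[S@:9](=O)(C1OCCO1)=[O:2].C[C:6]([OH:4])=[O:1]`: S9-O2 forms, H2-O4 forms, O2-H2 breaks and O2-O1 breaks. As drawn, from left to right, this step is an oxidation of a sulfoxide to a sulfone by a peracid.

Now take the two molecules one at a time. The sulfoxide is `CC[S@:9](=O)C1OCCO1`, and its reacting atom is the sulfur S9. As drawn, S9 bears an ethyl group, one doubly bonded oxygen and a carbon of a ring. That ring is five-membered, with three carbons and two oxygens. The ring carbon bonded to the sulfur stands between the two ring oxygens, so it carries both of them, one hydrogen and the sulfur. The two remaining ring carbons are methylene groups that link the ring oxygens. No bond of the ring changes in the drawn reaction, and the ethyl group stays as it is.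

The peracid is `CC(=O)OO`, and with its labels it reads `C[C:6](=[O:4])[O:1][OH:2]`. Go along the chain: C6 bears a methyl group, is doubly bonded to O4 and singly bonded to O1. O1 is bonded to O2, and O2 carries H2. So O1 and O2 are the two oxygens of the peroxide link, and O2 is the outer one, with the hydrogen on it. O2 stands in three of the four bonds named above: S9-O2, O2-H2 and O2-O1. The fourth, H2-O4, joins that hydrogen to the carbonyl oxygen of the same peracid.

Now read the products. The sulfone is `CC[S:9](=O)(=[O:2])C1OCCO1`: S9 keeps its ethyl group, its ring carbon and its oxygen, and O2 is its second doubly bonded oxygen. The other product is the acid `C[C:6](=[O:1])[OH:4]`, where C6 still bears its methyl group. Its two oxygens have changed roles as drawn: O1 is the carbonyl oxygen there, and O4 carries the former H2. O1-C6 rises to a double bond, and C6-O4 drops to a single bond.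

Energies are electronic, at B3LYP-D3(BJ)/def2-SVP in the gas phase, counted from the complex of the two partners; how far a bond has come means the share made of its change in Wiberg bond order between the path's two ends. The step has a barrier of 11.3 kcal/mol and a reaction energy of -63.3 kcal/mol. At the saddle point S9-O2 measures 2.20 Å (bond order 0.29), H2-O4 measures 1.72 Å (bond order 0.12), O2-H2 measures 1.00 Å (bond order 0.74) and O2-O1 measures 1.76 Å (bond order 0.55). There the four forming and breaking bonds have come 22% of their way on the mean; in its class, 47 steps computed alike, the median is 24% and eight of ten lie between 21% and 26%: this step lies at the lower edge of that span, within a point of its end. Of these steps the half with a reaction energy of -64.1 kcal/mol or under has its saddle points at a median of 23%, the other half at 25%: 2 points apart, the more downhill half the less far along, but step by step the tie is weak (a correlation of +0.46 between reaction energy and progress; under +0.50): in this class the two halves do not part clearly; this step is of the less downhill half. The 167 classes computed alike, cut in three by their median reaction energies: in the most downhill third (-107.9 kcal/mol to -35.0 kcal/mol) the classes' saddle points lie at a median of 26%, in the middle third at 39%, in the third at the uphill end (-7.8 kcal/mol to +38.4 kcal/mol) at 51%; this step's class, at -64.1 kcal/mol, is of the first third; for related steps textbooks know this direction, the more downhill the earlier the saddle point, as the Hammond postulate. Within 3 points of the median of this step's class: there lie eight of ten or more of its steps, and so much a next step of the class has to allow for. The def2-SVP basis is too small for the bonds of oxidised sulfur. B3LYP-D3(BJ)/def2-SVP puts this step's reaction energy too high: on the same geometries ωB97M-V/def2-TZVP gives -75.4 kcal/mol. At ωB97M-V/def2-TZVP the median reaction energy for this step's class would be about -78 kcal/mol in place of -64.1 kcal/mol.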